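`C[C:6](C)=[C:7](N)/[CH:8]=[CH:9]/O`

The forecaster thought at once of a ring closure: an open chain of four carbons, C6 to C9, whose two ends meet. Let us put the structure on the board, `C[C:6](C)=[C:7](N)/[CH:8]=[CH:9]/O`, and read it with the same eyes. C6 carries two methyl groups, C7 the amino group, C9 the hydroxyl group, and C8 only a hydrogen. In `C[C:6]1(C)[C:7](N)=[CH:8][CH:9]1O` the four carbons make the ring. C6-C9 forms. C7-C6 drops to a single bond, C9-C8 drops to a single bond, and C7-C8 rises to a double bond.

Now the reasoning toward the guesses. The forecaster reasoned that an open conjugated chain is traded for a four-membered ring, so the step should cost energy. From that it inferred that the transition state would lie toward the ring side of the path, with the new bond still long. On the height of the barrier, the forecaster argued that the substituents would shift things only slightly. It thought the two methyl groups would prepare C6 for its new bond, yet would also stabilise the alkene that has to be given up. In the forecaster's view the amino group should ease the closure somewhat, and the hydroxyl group should add a touch of polar character. The barrier was therefore expected near the value intrinsic to such a closure, a little reduced.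

We turn to the geometry of the saddle point. The reacting atoms form a ring of four there, and the calculation gives a C6-C9 distance of 2.21 Å at the transition state; at the far side we find a C6-C9 distance of 1.59 Å at the product end of the path. Before we ask how far the bonds have gone, a word on terms: by bond order is meant the Wiberg bond order in the IAO basis, by charge the IAO charge, at B3LYP-D3(BJ)/def2-SVP. The calculation gives C6-C9 with a bond order of 0.46 at the transition state, and C6-C9 stands at 47% of its change in bond order. Around the ring it gives C7-C6 with a bond order of 1.24, C7-C8 with a bond order of 1.44 and C9-C8 with a bond order of 1.31. As for the course of events, along the path the bonds change in one stage. On polar character at the two ends, we have C6 with a charge of -0.05 e at the transition state and C9 with a charge of 0.10 e.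

How high is the climb? We fix the convention: what follows is electronic energy at ωB97M-V/def2-TZVP on geometries from B3LYP-D3(BJ)/def2-SVP in the gas phase wherever nothing else is named, with each barrier counted from the minimum at the reactant end of the path. The calculation gives a 33.8 kcal/mol barrier in electronic energy above the minimum at the reactant end of the path at ωB97M-V/def2-TZVP//B3LYP-D3(BJ)/def2-SVP in the gas phase. Across the whole step it gives a reaction energy of 2.3 kcal/mol in electronic energy between the minima at the two ends of the path at ωB97M-V/def2-TZVP//B3LYP-D3(BJ)/def2-SVP in the gas phase.

Now we go item by item. On the new bond: the blind forecast of 2.15 Å for C6-C9 at the transition state came out 0.06 Å too short, which counts as a hit. On the place of the saddle point along the path: the blind forecast that the transition state would be late does not hold: the saddle point is central. On the barrier: the blind forecast of 38.0 kcal/mol for the barrier in electronic energy above the minimum at the reactant end of the path at ωB97M-V/def2-TZVP//B3LYP-D3(BJ)/def2-SVP in the gas phase came out 4.2 kcal/mol too high.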